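`C[Si](C)(C)[CH:9]=[N+:2]=[N-:5].C[C:7]1=[CH:1]C(=O)OC1=O`

A trimethylsilyl group and one hydrogen sit on C9 of trimethylsilyldiazomethane, `C[Si](C)(C)[CH:9]=[N+:2]=[N-:5]`, and C9 is bonded to the nitrogen chain N2-N5, with a formal positive charge on N2 and a formal negative charge on the terminal atom N5. The second molecule, `C[C:7]1=[CH:1]C(=O)OC1=O`, is a cyclic anhydride: a five-membered ring of four carbons and one oxygen, with the double bond C1-C7 inside the ring. C7 bears a methyl group and C1 bears a hydrogen, and each of these two alkene carbons is bonded to one carbonyl carbon of the anhydride. The two carbonyl groups share the ring oxygen. The reaction reads `C[Si](C)(C)[CH:9]=[N+:2]=[N-:5].C[C:7]1=[CH:1]C(=O)OC1=O>>C[Si](C)(C)[C@@H:9]1[N:2]=[N:5][C@:7]2(C)C(=O)OC(=O)[C@H:1]12`. As drawn, from left to right, this step is a 1,3-dipolar cycloaddition of a diazo compound to an alkene.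

Two bonds form. C9-C1 joins the silicon-bearing carbon of the diazo compound to the hydrogen-bearing alkene carbon, and N5-C7 joins the terminal nitrogen to the methyl-bearing alkene carbon. C9-N2 drops to a single bond, and C1-C7 drops to a single bond. The central nitrogen N2 takes on no new partner, and the carbonyl groups and the ring oxygen of the anhydride stay as drawn. The product is neutral at every atom, with a new five-membered ring made up of C9, N2, N5, C7 and C1, fused to the anhydride ring along C1-C7 and holding N2-N5 as a double bond. C9 now bears the trimethylsilyl group, one hydrogen, N2 and C1; C7 bears the methyl group, N5, C1 and a carbonyl carbon; C1 keeps its hydrogen and its carbonyl carbon beside C7 and C9. All three carbons are stereocentres in the product as drawn.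

Counted from the separated molecules: electronic energies, gas phase, geometries from B3LYP-D3(BJ)/def2-SVP throughout. This step's barrier is 12.5 kcal/mol at M06-2X/def2-TZVP and 10.6 kcal/mol at ωB97M-V/def2-TZVP: it moves by -1.9 kcal/mol. Its class, 633 steps computed alike, has a median of -1.5 kcal/mol for that change, with eight of ten from -2.0 kcal/mol to -0.9 kcal/mol: this step lies inside that span. What to allow for on a next step of this class computed alike: 0.6 kcal/mol around the barrier at M06-2X/def2-TZVP with the class's median added, as in eight of ten or more of these steps. Held against this step: the sum, 11.0 kcal/mol, lies 0.4 kcal/mol from the barrier at ωB97M-V/def2-TZVP, 10.6 kcal/mol: inside the allowance.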